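The step `[H]/[N:1]=[CH:5]/C[CH:2](O)[CH2:8][NH2:6]>>O[CH:2]1C[CH:5]1[NH2:1].[NH:6]=[CH2:8]` starts from a chain of four carbons with an imine at one end and a primary amine at the other. Its class: steps of two public data sets, computed anew, in which bonds between the same elements form, break and change their order in the same pattern. At the imine end, N1 is double-bonded to C5; N1 carries one hydrogen, and C5 carries one hydrogen and the unlabelled methylene carbon of the chain. That methylene carbon links C5 to C2, which bears a hydroxyl group and one hydrogen. On its other side C2 is bonded to C8, a second methylene carbon, and C8 is bonded to N6. N6 is the amine nitrogen and carries two hydrogens, one of them H6. Two bonds form: C2-C5 forms between the imine carbon and the carbon bearing the hydroxyl group, and N1-H6 forms at the imine nitrogen. Two bonds break: C2-C8 breaks in the chain, and N6-H6 breaks at the amine nitrogen. C8-N6 rises to a double bond, and C5-N1 drops to a single bond. The carbon-oxygen bond at C2 and the two bonds of the unlabelled methylene carbon are the same on both sides of the reaction. At the saddle point the reacting atoms form a ring of six atoms: N1, C5, C2, C8, N6 and H6. One product is a cyclopropane: the new C2-C5 bond closes a three-membered ring through the unlabelled methylene carbon, with the hydroxyl group on C2 and an amino group on C5. The other product is methanimine, with C8 as its methylene end and N6 as its nitrogen. The geometries come from B3LYP-D3(BJ)/def2-SVP; the barriers, electronic energies in the gas phase, count from the minimum at the reactant end of the path. At B3LYP/def2-SVP this step's barrier is 74.1 kcal/mol, at B3LYP-D3(BJ)/def2-SVP 73.4 kcal/mol: a move by -0.7 kcal/mol. Eight of ten of the 42 steps of its class computed alike show a move between -2.1 kcal/mol and +0.1 kcal/mol, with a median of -0.8 kcal/mol: this step lies inside that span. In eight of ten or more of these steps the class's median, added to the barrier at B3LYP/def2-SVP, gave the barrier at B3LYP-D3(BJ)/def2-SVP to within 1.3 kcal/mol: on a next step of the class computed alike allow for that much. For this step too the sum came within the allowance: 73.3 kcal/mol, 0.1 kcal/mol from its barrier at B3LYP-D3(BJ)/def2-SVP; taken as it is, the barrier at B3LYP/def2-SVP misses that at B3LYP-D3(BJ)/def2-SVP by 0.7 kcal/mol; this step is one of the 42 steps counted. On the same geometries the more reliable ωB97M-V/def2-TZVP gives this step a barrier of 82.3 kcal/mol.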